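What sits on the reacting atoms of `COC[c:10]1[n:4][n:9][cH:3][n:11][n:7]1`? The molecule is a six-membered ring of two carbons and four nitrogens. Look at C10 and you find a methoxymethyl group; look at C3 and you find a hydrogen. Each of these two carbons has two ring nitrogens as neighbours: N4 and N7 at C10, N9 and N11 at C3. The partner is `[CH:2]#[CH:1]`, ethyne, with one hydrogen on C1 and one on C2. Written out, the step is `COC[c:10]1[n:4][n:9][cH:3][n:11][n:7]1.[CH:2]#[CH:1]>>COC[C@:10]12[N:4]=[N:9][C@H:3]([N:11]=[N:7]1)[CH:1]=[CH:2]2`. As drawn, from left to right, this step is a Diels-Alder reaction of an azine with an alkyne.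

What is new on the product side? C10-C2 forms and C3-C1 forms, and each of these two new bonds ties a ring carbon to one end of the ethyne. Which bonds are gone? As drawn, none breaks. C2-C1, a triple bond in ethyne, drops to a double bond. In the ring, C10-N4, C10-N7, N9-C3 and N11-C3 each drop to a single bond, while N4-N9 and N7-N11 each rise to a double bond. And what do you end up with? The product is `COC[C@:10]12[CH:2]=[CH:1][C@H:3]([N:9]=[N:4]1)[N:11]=[N:7]2`, a bicycle with C10 and C3 as its bridgeheads, joined by three bridges of two atoms each: two of nitrogen and one of carbon. At C10 you now count four neighbours: the methylene carbon of the methoxymethyl group, N4, N7 and C2. At C3 you count the hydrogen, N9, N11 and C1.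

A reaction energy is the difference between the separate, relaxed molecules of the two sides; electronic energies in the gas phase are used throughout; the geometries come from B3LYP-D3(BJ)/def2-SVP and stay the same at both levels. From B3LYP/def2-SVP to B3LYP-D3(BJ)/def2-SVP this step's reaction energy goes from -38.1 kcal/mol to -45.0 kcal/mol: a shift of -6.9 kcal/mol. Among the 182 steps counted for this class, the median shift is -8.8 kcal/mol and eight of ten fall between -11.0 kcal/mol and -6.9 kcal/mol; this step is among those counted and lies at the upper end of that span. For a further step in this class, take 8.8 kcal/mol off its reaction energy at B3LYP/def2-SVP to estimate the one at B3LYP-D3(BJ)/def2-SVP, with a margin of 2.2 kcal/mol (how far that span reaches from its median); the margin is on the shift between the two levels alone, not on how accurate either level is. On this step: -38.1 kcal/mol less 8.8 kcal/mol gives -46.9 kcal/mol; the calculation at B3LYP-D3(BJ)/def2-SVP has -45.0 kcal/mol, a gap of 1.9 kcal/mol, inside the margin; if the 8.8 kcal/mol is left out, the gap comes to 6.9 kcal/mol.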